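Reaction for these notes: `O=C(C(F)(F)F)/[CH:5]=[S+:6]/[O-:2].c1coc(C[C:7]#[CH:3])n1>>O=C(C(F)(F)F)[C@@H:5]1[S:6][O:2][CH:3]=[C:7]1Cc1ncco1`. On the left, C5 carries one hydrogen and a carbonyl group, and that carbonyl carbon carries a trifluoromethyl group. C5 is double-bonded to S6, which has the formal plus charge, and S6 is bonded to O2, which has the formal minus charge. In the other molecule C3 is the terminal alkyne carbon with its hydrogen, and C7 is the alkyne carbon carrying a methylene group that leads to an oxazole ring. Two bonds form, C5-C7 and O2-C3. C5-S6 drops to a single bond, and C3-C7 drops from a triple to a double bond. On the right C5, S6, O2, C3 and C7 make a ring of five atoms, with the carbonyl group still on C5 and the methylene group still on C7.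

The step drawn here, read from left to right, is a 1,3-dipolar cycloaddition of a sulfine (a thiocarbonyl oxide) to an alkyne. This sulfine has two forms, and this step starts from the one with the larger group on carbon across from the oxygen; its barrier and reaction energy count from that form alone.

What do I want to pin down? How high is the saddle point between these two molecules and the product? How much energy lies between the two sides? And how far do those two numbers differ from one level to the next, with the structures held in place?

The saddle point and the minima on both sides were optimised at B3LYP-D3(BJ)/def2-SVP, and every other level below is a single point on those geometries. Here the level is B3LYP-D3(BJ)/def2-SVP in the gas phase, energies are told in electronic energy and a barrier is measured from the separated molecules, save where something else is named. The calculation gives a 7.5 kcal/mol barrier at B3LYP-D3(BJ)/def2-SVP in the gas phase, in electronic energy, above the separated molecules. For the two sides it finds a reaction energy of -67.4 kcal/mol at B3LYP-D3(BJ)/def2-SVP in the gas phase, in electronic energy, between the separate, relaxed molecules of the two sides. Those two are my reference pair for everything below.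

I take the remaining levels by name, one functional after another, and inside one functional one basis set after another. B3LYP/6-31G(d) comes up now. The single point carries an 18.8 kcal/mol barrier at B3LYP/6-31G(d)//B3LYP-D3(BJ)/def2-SVP in the gas phase, in electronic energy, above the separated molecules. Between the two sides it has a reaction energy of -54.8 kcal/mol at B3LYP/6-31G(d)//B3LYP-D3(BJ)/def2-SVP in the gas phase, in electronic energy, between the separate, relaxed molecules of the two sides. With B3LYP-D3(BJ)/def2-SVP as the reference, B3LYP/6-31G(d)//B3LYP-D3(BJ)/def2-SVP gives a barrier, counted from the separated molecules, that is 11.3 kcal/mol higher, in electronic energy in the gas phase.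

Three levels now share one functional and differ in basis set. The first of them has an 11.0 kcal/mol barrier at M06-2X/6-31G(d)//B3LYP-D3(BJ)/def2-SVP in the gas phase, in electronic energy, above the separated molecules. Its energy between the two sides is a reaction energy of -71.3 kcal/mol at M06-2X/6-31G(d)//B3LYP-D3(BJ)/def2-SVP in the gas phase, in electronic energy, between the separate, relaxed molecules of the two sides. With B3LYP-D3(BJ)/def2-SVP as the reference, M06-2X/6-31G(d)//B3LYP-D3(BJ)/def2-SVP gives a barrier, counted from the separated molecules, that is 3.5 kcal/mol higher, in electronic energy in the gas phase.

Second basis set of the three: the computed values are a 13.3 kcal/mol barrier at M06-2X/6-311+G(d,p)//B3LYP-D3(BJ)/def2-SVP in the gas phase, in electronic energy, above the separated molecules and a reaction energy of -66.2 kcal/mol at M06-2X/6-311+G(d,p)//B3LYP-D3(BJ)/def2-SVP in the gas phase, in electronic energy, between the separate, relaxed molecules of the two sides. With B3LYP-D3(BJ)/def2-SVP as the reference, M06-2X/6-311+G(d,p)//B3LYP-D3(BJ)/def2-SVP gives a barrier, counted from the separated molecules, that is 5.8 kcal/mol higher, in electronic energy in the gas phase.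

Third basis set: the same geometries carry a 20.3 kcal/mol barrier at M06-2X/def2-TZVP//B3LYP-D3(BJ)/def2-SVP in the gas phase, in electronic energy, above the separated molecules. The two sides stand at a reaction energy of -54.5 kcal/mol at M06-2X/def2-TZVP//B3LYP-D3(BJ)/def2-SVP in the gas phase, in electronic energy, between the separate, relaxed molecules of the two sides. With B3LYP-D3(BJ)/def2-SVP as the reference, M06-2X/def2-TZVP//B3LYP-D3(BJ)/def2-SVP gives a barrier, counted from the separated molecules, that is 12.8 kcal/mol higher, in electronic energy in the gas phase.

One functional remains. Its single point comes out at a 17.7 kcal/mol barrier at ωB97X-D/6-311+G(d,p)//B3LYP-D3(BJ)/def2-SVP in the gas phase, in electronic energy, above the separated molecules, and the two sides at a reaction energy of -62.2 kcal/mol at ωB97X-D/6-311+G(d,p)//B3LYP-D3(BJ)/def2-SVP in the gas phase, in electronic energy, between the separate, relaxed molecules of the two sides. With B3LYP-D3(BJ)/def2-SVP as the reference, ωB97X-D/6-311+G(d,p)//B3LYP-D3(BJ)/def2-SVP gives a barrier, counted from the separated molecules, that is 10.2 kcal/mol higher, in electronic energy in the gas phase.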